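Exam question: what stands on each side of `C=C[C:4]#[N+:6][O-:8].CC[C:2]#[C:7]C>>C=C[c:4]1[n:6][o:8][c:2](CC)[c:7]1C`, and which bonds between the labelled atoms are new on the product side?

On the left, `C=C[C:4]#[N+:6][O-:8]` carries a vinyl group on C4, the carbon triply bonded to N6; N6 bears a formal positive charge, and O8, bonded to N6, bears a formal negative one. Its partner `CC[C:2]#[C:7]C` carries an ethyl group on C2 and a methyl group on C7, the two carbons of its triple bond, and neither of these carbons bears a hydrogen.

As drawn, from left to right, this step is a 1,3-dipolar cycloaddition of a nitrile oxide to an alkyne.

On the right stands `C=C[c:4]1[n:6][o:8][c:2](CC)[c:7]1C`, one molecule with a ring of five atoms, read round as C4, N6, O8, C2, C7. Two bonds form, both between the two molecules of the left side: C4-C7 is a new carbon-carbon bond, and O8-C2 is a new carbon-oxygen bond. Gone are the triple bonds C4-N6 and C7-C2, each of which stands in the ring as a double bond. The formal charges on N6 and O8 are gone as well. The drawing pairs C7 with C4 and C2 with O8, and the ethyl group ends on the ring carbon beside O8, the methyl group on the ring carbon beside C4.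

The geometries come from B3LYP-D3(BJ)/def2-SVP and stay the same at both levels; the comparison is of electronic energies in the gas phase; each reaction energy is taken between the separate, relaxed molecules of the two sides. For this step the calculation gives a reaction energy of -71.7 kcal/mol at B3LYP/def2-SVP and of -78.9 kcal/mol at B3LYP-D3(BJ)/def2-SVP; the shift is -7.2 kcal/mol. Over 231 counted steps of this class, the same change of level shifts the reaction energy by -7.0 kcal/mol in the median, by -8.5 kcal/mol to -5.4 kcal/mol in eight of ten; this step is among those counted and lies inside that span. For a further step in this class, the reaction energy at B3LYP-D3(BJ)/def2-SVP is estimated as the one at B3LYP/def2-SVP less 7.0 kcal/mol, give or take 1.6 kcal/mol, as far as that span reaches from the median; that margin is on the change of level alone. Applied to this step, the rule turns -71.7 kcal/mol into -78.7 kcal/mol (less 7.0 kcal/mol); the calculation at B3LYP-D3(BJ)/def2-SVP has -78.9 kcal/mol, 0.2 kcal/mol away, inside the margin.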